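`CC(C)C[C:3]#[N+:9][N-:6]/[C:4](C)=[N:8]/C1CC1`

An isobutyl group sits on C3 and a cyclopropyl group on N8 in the drawn step, `CC(C)C[C:3]#[N+:9][N-:6]/[C:4](C)=[N:8]/C1CC1>>CC(C)C[c:3]1[n:8](C2CC2)[c:4](C)[n:6][n:9]1`. A methyl group stands on C4, which is joined to N6 and holds a double bond to N8. In the reactant C3 is triply bonded to N9, which carries the positive formal charge, and the neighbouring N6 carries the negative one.

C3-N8 is the new bond, and it closes the ring. The product holds a five-membered ring. As drawn, from left to right, this step is a ring closure of an N-imidoyl nitrile imine to a 4H-1,2,4-triazole.

How high is the barrier on the way to this ring? And what does the word barrier stand for here: from which starting point is it counted, and how does the number respond to the level of theory and to a surrounding continuum? The first question needs a convention. Unless something else is named, barriers are counted from the reactant at its lowest located minimum and given in electronic energy, in the gas phase, at ωB97M-V/def2-TZVP//B3LYP-D3(BJ)/def2-SVP. For this closure the calculation finds a barrier of 4.7 kcal/mol at ωB97M-V/def2-TZVP//B3LYP-D3(BJ)/def2-SVP in the gas phase, in electronic energy, above the reactant at its lowest located minimum.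

From where else can the count begin? The path of this step has a minimum of its own at its reactant end. The count from that point comes out as a barrier of 4.7 kcal/mol at ωB97M-V/def2-TZVP//B3LYP-D3(BJ)/def2-SVP in the gas phase, in electronic energy, above the minimum at the reactant end of the path.

What does the level of theory do when the structures stay as they are? Level after level on the same structures (the saddle point and the minima on both sides, from B3LYP-D3(BJ)/def2-SVP), the barrier in electronic energy above the reactant at its lowest located minimum in the gas phase reads 6.2 kcal/mol at B3LYP-D3(BJ)/def2-SVP, 6.4 kcal/mol at B3LYP/6-31G(d), 5.1 kcal/mol at B3LYP-D3(BJ)/6-31G(d), 5.5 kcal/mol at B3LYP-D3(BJ)/def2-TZVP and 4.7 kcal/mol at ωB97M-V/def2-TZVP.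

How far does each of these values stand from the level of the geometry itself? Taking the three comparisons in turn, set against B3LYP-D3(BJ)/def2-SVP, B3LYP/6-31G(d)//B3LYP-D3(BJ)/def2-SVP moves the barrier, counted from the reactant at its lowest located minimum, by 0.2 kcal/mol: the two values count as about the same; both barriers are in electronic energy in the gas phase. In the second comparison, set against B3LYP-D3(BJ)/def2-SVP, B3LYP-D3(BJ)/6-31G(d)//B3LYP-D3(BJ)/def2-SVP lowers the barrier, counted from the reactant at its lowest located minimum, by 1.1 kcal/mol; both barriers are in electronic energy in the gas phase. In the third, set against B3LYP-D3(BJ)/def2-SVP, B3LYP-D3(BJ)/def2-TZVP//B3LYP-D3(BJ)/def2-SVP moves the barrier, counted from the reactant at its lowest located minimum, by 0.7 kcal/mol: the two values count as about the same; both barriers are in electronic energy in the gas phase.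

Does a surrounding continuum move the number? The calculation treats two solvents, each with two models. For the first solvent, the barrier, counted from the reactant at its lowest located minimum, moves by 0.4 kcal/mol on the way from the gas phase into a conductor-like polarizable continuum model of acetonitrile, at B3LYP-D3(BJ)/def2-SVP, in electronic energy: the two values count as about the same. With its second model, the barrier, counted from the reactant at its lowest located minimum, moves by 0.3 kcal/mol on the way from the gas phase into the SMD (solvation model based on density) continuum model of acetonitrile, at B3LYP-D3(BJ)/def2-SVP, in electronic energy: the two values count as about the same. Turning to the other solvent, the barrier, counted from the reactant at its lowest located minimum, moves by 0.2 kcal/mol on the way from the gas phase into a conductor-like polarizable continuum model of toluene, at B3LYP-D3(BJ)/def2-SVP, in electronic energy: the two values count as about the same. With the second model of that solvent, the barrier, counted from the reactant at its lowest located minimum, moves by 0.1 kcal/mol on the way from the gas phase into the SMD (solvation model based on density) continuum model of toluene, at B3LYP-D3(BJ)/def2-SVP, in electronic energy: the two values count as about the same.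

Where does the step lead? The step to the triazole carries a -48.4 kcal/mol reaction energy at B3LYP-D3(BJ)/def2-SVP in the gas phase, in electronic energy, between the minima at the two ends of the path. The same step carries a -56.3 kcal/mol reaction energy at ωB97M-V/def2-TZVP//B3LYP-D3(BJ)/def2-SVP in the gas phase, in electronic energy, between the minima at the two ends of the path.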